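The forecaster reasoned from `c1(Cn2cnc3n(C)c[n:3]/c(c32)=N\[H])ccccc1.CNC([CH2:7][Cl:9])=O>>n1c2n(C)c[n+:3]([CH2:7]C(NC)=O)/c(=N\[H])c2n(c1)Cc1ccccc1.[Cl-:9]` that N3 should attack C7 from the back and that chloride should leave to give an ion pair. As drawn, the step is a halide displacement at carbon by the ring nitrogen of a pyridine-type heteroarene. In the drawn products N3 carries a formal positive charge and Cl9 stands alone as chloride; N3-C7 forms and C7-Cl9 breaks.

The forecaster assumed that separating these charges would be costly. It reasoned that several features should lower the barrier all the same. It thought that the two alkylated ring nitrogens and the exocyclic imine would push density towards N3 and make it a far better nucleophile than a simple pyridine nitrogen, but it was mistaken about the imine, which is joined to N3 through its carbon and draws density away. The resulting cation was thought to be strongly delocalised over an amidinium-like framework. The forecaster argued that the amide carbonyl should activate C7 through its low-lying acceptor orbital. It pictured the amide hydrogen leaning towards the departing chloride and stabilising it, and it pictured the imine hydrogen offering the chloride a second contact. The forecaster reasoned that the two partners should be well bound to each other, and that some of this binding would be given up to reach a linear arrangement of N3, C7 and chloride. It concluded that the barrier should stand much lower than for a simple amine with methyl chloride. The forecaster expected the presumed strong nucleophile and the stabilised leaving group to make the transition state somewhat earlier than in those simple cases, and it expected a clearly ion-pair-like structure with a stretched carbon-chlorine bond.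

The geometries and energies were obtained with OrbMol v2 (a neural network potential). Gas-phase electronic energy is meant, measured from the complex of the two partners, where nothing else is named. How high does the barrier lie? The calculation arrives at a barrier of 34.2 kcal/mol. The blind guess of 17.0 kcal/mol for the barrier lay 17.2 kcal/mol too low. The path was followed from a single initial conformer.

GFN2-xTB gave the Wiberg bond orders and the charges. How far have the two changing bonds come at the saddle point? The calculation assigns a bond order of 0.40 for N3-C7 at the saddle point and a bond order of 0.46 for C7-Cl9. Around C7 the optimised structure has an angle N3-C7-Cl9 of 174° in the transition structure. What of the lengths? The chlorine side shows C7-Cl9 of length 1.79 Å in the path's first minimum, beside a C7-Cl9 distance of 2.35 Å at the saddle point. The guess of 2.32 Å for C7-Cl9 turned out 0.03 Å too short. On the nitrogen side stand N3-C7 measuring 1.47 Å at the end of the path and N3-C7 measuring 1.95 Å at the saddle point. The forecast of 2.00 Å for N3-C7 was 0.05 Å too long. The potential imitates ωB97M-V in def2-TZVPD.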